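`Br[C:7]#[N+:9][O-:1].COC(=O)[C:2](SC)=[CH2:5]`

Look at the ring in which the bonds change: at the transition state the reacting atoms O1, N9, C7, C5 and C2 form a ring of five atoms, and the ester carbonyl group is s-trans to the reacting double bond C5-C2. You start from this reaction: `Br[C:7]#[N+:9][O-:1].COC(=O)[C:2](SC)=[CH2:5]>>COC(=O)[C@@:2]1(SC)[O:1][N:9]=[C:7](Br)[CH2:5]1`. What are the partners? `[O-:1][N+:9]#[C:7]Br` is a nitrile oxide: its chain runs from bromine through C7 and N9 to O1, with a triple bond C7-N9, a formal plus charge on N9 and a formal minus charge on O1. `[CH2:5]=[C:2](SC)C(=O)OC` is an alkene with the double bond C5-C2: C2 carries the ester group and the methylthio group, and C5 is a methylene end.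

Which atoms meet? Read the product `COC(=O)[C@:2]1(SC)[CH2:5][C:7](Br)=[N:9][O:1]1`: its five-membered ring runs O1, N9, C7, C5, C2 and back to O1. Three ring atoms come from the nitrile oxide and two from the alkene: this is a cycloaddition. Which end goes where? O1 ends up on C2, and C7 ends up on C5. So C7-C5 forms and O1-C2 forms in the same step, and no bond breaks as drawn. And the old multiple bonds? C7-N9 drops to a double bond, and C5-C2 drops to a single bond. What do you find on each carbon in the product? C7 keeps its bromine, C5 is a ring methylene between C7 and C2, and C2 holds O1, C5, the ester group and the methylthio group. That carbon is a stereocentre as drawn. The formal charges on N9 and O1 are gone from the product.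

How high is the barrier to this ring closure? Energies are electronic, at B3LYP-D3(BJ)/def2-SVP; the barrier is counted from the complex of the two partners; each number in a solvent rests on single points at the gas-phase geometries and is set against the gas phase; 0.5 kcal/mol or less counts as about the same. The calculation gives this step a barrier of 7.3 kcal/mol in the gas phase. In the conductor-like model acetonitrile raises the barrier by 1.1 kcal/mol and toluene raises it by 0.6 kcal/mol. In SMD acetonitrile raises the barrier by 0.5 kcal/mol and toluene raises it by 0.3 kcal/mol: both count as about the same as in the gas phase. C2 keeps the ester group and the methylthio group throughout the step. The two continuum models part most for acetonitrile: SMD gives a barrier 0.6 kcal/mol lower than the conductor-like model. Charges are IAO charges. The labelled atoms are the oxygen O1, the nitrogen N9, the bromine-bearing carbon C7 and the alkene carbons C5 and C2, and at them C7-C5 and O1-C2 form, C7-N9 drops to a double bond and C5-C2 drops to a single bond. Signs aside, the labelled atoms bear 0.19 e less charge at the transition state than at the reactant end of the path. In every 100 steps computed alike whose labelled atoms bear over 0.10 e less charge, signs aside, at the transition state, acetonitrile in the conductor-like model lowers the barrier in 31, raises it in 32 and leaves it about the same in 37: this step belongs to the 32 with the higher barrier; in SMD acetonitrile leaves this step's barrier about the same.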